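`Fc1ccccc1[C:4]#[N+:6][O-:2].C1CC1[C:8]#[CH:3]>>Fc1ccccc1-[c:4]1[n:6][o:2][cH:3][c:8]1C1CC1`

`Fc1ccccc1[C:4]#[N+:6][O-:2].COC[C:8]#[CH:3]>>COC[c:8]1[c:4](-c2ccccc2F)[n:6][o:2][cH:3]1`

Each of the two reactions drawn here, read from left to right, is a 1,3-dipolar cycloaddition of a nitrile oxide to an alkyne.

The one change between the two drawings is the group on C8: the cyclopropyl member carries a cyclopropyl ring there, the methoxymethyl member a methoxymethyl group. Everything else is common to both. One starting molecule is identical in the two reactions, a chain of C4, N6 and O2, with the triple bond C4-N6, a formal plus charge on N6 and a formal minus charge on O2. C4 also carries a phenyl ring with a fluorine on the ring carbon next to the point of attachment. The other starting molecule is a terminal alkyne with the triple bond C8-C3; C3 carries a hydrogen. In the cyclopropyl member, one carbon of the three-membered ring is bonded straight to C8. In the methoxymethyl member, a methylene carbon is bonded to C8, and an oxygen links that carbon to a methyl group.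

Two bonds form, C4-C8 and O2-C3, and no bond breaks as drawn. The triple bonds C4-N6 and C8-C3 stop being triple and become bonds of the new ring. The changed group sits directly on C8, a reacting atom that gains a bond. The product of each member is an isoxazole, a five-membered ring of C4, N6, O2, C3 and C8, with the fluorophenyl ring on C4, the hydrogen on C3 and the changed group on C8.

Gaps of 1.0 kcal/mol or less are left uncalled; no structure is optimised anew in the solvent model: the geometries are the gas-phase ones; every barrier below is an electronic energy at B3LYP-D3(BJ)/def2-SVP; for either member a barrier is the height above the separated molecules.

In the gas phase the calculation gives 11.3 kcal/mol for the cyclopropyl member and 8.3 kcal/mol for the methoxymethyl member; the methoxymethyl member's is the lower by 3.0 kcal/mol.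

In a conductor-like polarizable continuum model of acetonitrile the barrier is 12.7 kcal/mol for the cyclopropyl member and 10.9 kcal/mol for the methoxymethyl member: the two lie 1.8 kcal/mol apart, and the methoxymethyl member has the lower barrier.

Going from the gas phase to the conductor-like model of acetonitrile, the barrier of the cyclopropyl member moves by +1.4 kcal/mol, that of the methoxymethyl member by +2.6 kcal/mol; with its sign, as the methoxymethyl member's barrier less the cyclopropyl member's, the gap reads -3.0 kcal/mol and then -1.8 kcal/mol: a move of 1.2 kcal/mol.

Taking the counted pairs of the class together, 244 pairs of 171 reactions, 2.0 kcal/mol is the median size of a barrier's move and 0.4 kcal/mol that of a gap's; eight of ten gaps move by 0.9 kcal/mol or less; the order that is called in the gas phase, in 130 pairs, stands in the conductor-like model of acetonitrile in 107, is turned round in none and is too close to call in 23; this pair is one of those counted.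

Turning to a further pair of the class, what the gap is in the gas phase serves as the estimate in the conductor-like model of acetonitrile, and eight of ten stay within 0.9 kcal/mol of that; the barriers themselves move at least twice as far: 2.0 kcal/mol in the median against 0.4 kcal/mol; none of these numbers says how accurate the continuum model is.

This pair's own move of the gap, 1.2 kcal/mol, lies beyond the 0.9 kcal/mol that covers eight cases of ten; the pair's order holds: the methoxymethyl member has the lower barrier in the gas phase and in the conductor-like model of acetonitrile.

How often such an estimate holds was counted on some computed cases of the class; for further cases it may hold less often.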